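Faced with `[CH:6](=[CH:2]\c1c(OCc2nc(C)c(nc2C)C)c(OC)ccc1)/C(=O)O.[CH:4]1=[CH:5][CH:3]=[CH:9]C1>>c1(OC)c(OCc2nc(C)c(nc2C)C)c([C@H:2]2[C@@H:9]3C[C@H:4]([C@@H:6]2C(=O)O)[CH:5]=[CH:3]3)ccc1`, the forecaster thought of one step, with both new bonds forming through a single transition state. In kind, the step is a Diels-Alder reaction.

In the substrate C2 carries the aryl ring and C6 carries the acid group. C9 and C4 are the diene ends of the cyclopentadiene, joined through the methylene carbon of its ring. Between the two drawings, C2-C9 and C6-C4 form and C2-C6 drops to a single bond. C9-C3 and C5-C4 drop to a single bond as well, and C3-C5 rises to a double bond.

The forecaster was given the structures, the changing bonds, the method and the questions, but no number. The forecaster reasoned that the acid group would be the main activator of the alkene. It reasoned that this group would make C2 the electrophilic end, so C9 should bond ahead of C4. The forecaster expected the aryl ring on C2 to temper this, with its large ether substituent adding bulk at that carbon. It also reasoned that the ring could stabilise radical or cationic character at C2, which would favour bonding at C6. The forecaster concluded that the two effects would partly cancel. It judged that C2-C9 should be the shorter forming bond, and that the gap between the two should be moderate.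

The forecaster judged the barrier against a simple acrylic acid adding to the same diene. It expected the aryl group on C2 to raise the barrier above that reference, because conjugation between the styrene unit and the acid would be lost and the disubstituted alkene would be more hindered. It expected dispersion contact between the diene and the large aromatic groups to recover part of this. The forecaster also thought that the acid in the gas phase would be only a modest acceptor, with no catalyst present.

Now to the calculation. OrbMol v2 (a neural network potential) provided both geometries and energies. The potential imitates ωB97M-V with def2-TZVPD. A small network taught on like steps at the potential's target DFT level corrected geometries and energies alike. Counting starts at the separate molecules, in gas-phase electronic energy.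

The transition state is the place to look at the two new bonds. The computed structure has C2-C9 at 2.14 Å in the transition state. The guess of 2.17 Å for C2-C9 is 0.03 Å longer than the calculated value. The other forming bond shows C6-C4 of length 2.26 Å at the saddle point. The guess of 2.36 Å for C6-C4 is 0.10 Å longer than the calculated value. Side by side, C6-C4 at the transition state, 2.26 Å, is longer than C2-C9, 2.14 Å.

How far has each bond changed in that same structure? The charges and the Wiberg bond orders were computed with GFN2-xTB. The forming bonds show a C2-C9 bond order of 0.35 at the saddle and a C6-C4 bond order of 0.29. The old double bond of the substrate shows a C2-C6 bond order of 1.41. Within the diene unit the computation shows a C9-C3 bond order of 1.43, a C3-C5 bond order of 1.41 and a C5-C4 bond order of 1.47.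

The product side has a C2-C9 separation of 1.57 Å at the end of the path and a C6-C4 distance of 1.57 Å at the product end. The overall step has an energy of reaction of -28.4 kcal/mol, between the isolated, relaxed molecules of the two sides.

That leaves the height of the step. The reactants face an 11.4 kcal/mol barrier. The blind forecast of 15.5 kcal/mol for the barrier lies 4.1 kcal/mol over the calculated value. The path was followed from one initial conformer. The carbonyl group on the alkene lies away from the diene (exo), and the other approach is not told here.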